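Two drawings go up on the board: `C[C:12]1=[N:2]C[CH:5](O)N1>>C[C:12]1=[NH+][C-:5](O)C[NH:2]1` and `C[C:7](N/[C:6](C)=[CH:10]/O)=[O:3]>>C[C:7]12N[C:6]1(C)[CH:10](O)[O:3]2`. We call them the first reaction and the second reaction, in that order. They share no molecule, and we take them one at a time.

We turn to the first reaction and its reactant, `C[C:12]1=[N:2]C[CH:5](O)N1`. It is a five-membered ring made of two nitrogens and three carbons. C12 carries a methyl group, a double bond to N2 and a single bond to the other ring nitrogen, which bears a hydrogen; we are looking at a cyclic amidine. From N2 we walk over a methylene group to C5. C5 carries a hydroxyl group and the hydrogen H5, and its remaining bond goes to the nitrogen that bears the hydrogen; there the ring is complete. While we are here we count the bonds to hydrogen: three in the methyl group, two in the methylene group, one at C5, one in the hydroxyl group and one on nitrogen, eight in all.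

Now for what changes. H5 leaves C5 and lands on N2, with the methylene group standing between the two ring atoms: C5-H5 breaks and N2-H5 forms. In the product, `C[C:12]1=[NH+][C-:5](O)C[NH:2]1`, C12-N2 drops to a single bond, and the double bond at C12 is drawn to the other nitrogen. That nitrogen now carries a formal plus charge. C5, left with three neighbours, carries a formal minus charge. The ring still has five members, and every atom that went in is still there. New at the end are a bond from N2 to hydrogen and a pair of opposite formal charges; gone is the bond from C5 to hydrogen.

Each barrier is counted from the minimum at the reactant end of the path; all stand at ωB97M-V/def2-TZVP on geometries from B3LYP-D3(BJ)/def2-SVP in the gas phase. A frequency calculation at B3LYP-D3(BJ)/def2-SVP gives the zero-point and thermal terms; the temperature is 298.15 K. From electronic energy to free energy, the first reaction's barrier in kcal/mol reads 76.1 (electronic energy), 72.5 (zero-point energy added), 72.3 (enthalpy), 72.7 (free energy, harmonic, 1 atm), 72.6 (free energy, low modes after Grimme, 1 M).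

We move on to the second reaction and its reactant, `C[C:7](N/[C:6](C)=[CH:10]/O)=[O:3]`. It is an open chain. C7 carries a methyl group, a double bond to O3 and a nitrogen that bears a hydrogen; we recognise an amide. The same nitrogen is bonded to C6, and C6 carries a methyl group of its own and a double bond to C10. C10 bears one hydrogen and a hydroxyl group, which makes this end of the chain an enol. Again we count the bonds to hydrogen: three in each of the two methyl groups, one on nitrogen, one at C10 and one in the hydroxyl group, nine in all.

Two bonds form here: C7-C6 forms and C10-O3 forms. Both double bonds go: C6-C10 drops to a single bond, and C7-O3 drops to a single bond. The atoms C7, C6, C10 and O3 end up in a ring of four. In the product, `C[C:7]12N[C:6]1(C)[CH:10](O)[O:3]2`, we also find a ring of three, made of C7, the nitrogen and C6. The two rings share C7-C6, the bond that forms. All nine hydrogens stay on the atoms that held them at the start, and the product is drawn free of formal charges.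

For the second reaction, in kcal/mol: 75.0 in electronic energy, 73.5 with zero-point energy, 72.8 as an enthalpy, 75.1 as a free energy (harmonic, 1 atm), 74.5 as a free energy (low modes after Grimme, 1 M). From 1 atm to 1 M neither free-energy barrier moves: in each reaction one species becomes one saddle point. The low modes' treatment after Grimme moves the first reaction's barrier by about 0.0 and the second's by about -0.7 kcal/mol in the last step, apart from the standard state.

Now we stand back and read the two drawings against each other. Each reactant is a neutral molecule built from carbon, hydrogen, nitrogen and oxygen, and each bears a methyl group, a hydroxyl group and a nitrogen with a hydrogen on it. Each product keeps every atom of its reactant. The drawings part in many places. One reactant is a ring and stays that ring; the other is a chain and ends up with two fused rings. One product carries a plus and a minus sign; the other carries neither. One keeps a double bond at a new place; the other gives up both of its double bonds. One moves a hydrogen; the other joins carbon to carbon and carbon to oxygen. Reading the changing bonds, in the first reaction a hydrogen is among the atoms whose bonds form or break, in the second reaction none is; both start from one molecule and end as one.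

Hydrogen shift beside ring closure: adding zero-point energy moves the first reaction's barrier by -3.6 and the second reaction's by -1.5 kcal/mol: the first reaction's step is the lower by 2.1 kcal/mol. We counted the bonds to hydrogen off the drawings, and the first reaction has eight modes above 2,500 cm-1 in the reactant and seven at the saddle point; the second has nine and nine; in both the first count equals the number of bonds to hydrogen atoms. In the calculation, of the two zero-point steps the modes above 2,500 cm-1 give -4.3 in the first reaction and -0.4 kcal/mol in the second, 3.9 kcal/mol apart, the lower in the first reaction; all other modes together give +0.7 in the first and -1.1 kcal/mol in the second. For our hydrogen shift and our ring closure, the zero-point step is the lower where a hydrogen is among the atoms whose bonds form or break, as in 79 of 100 pairs of this kind. In the first reaction the bond to hydrogen that is being broken has lost its stiff stretch at the saddle point: that motion has become the way over the barrier; half a quantum of a stretch near 3,000 cm-1, some 4 kcal/mol, is no longer there to be paid. Held against its own family, the first reaction's zero-point step, -3.6 kcal/mol, lies between the first and the last tenth of the 624 reactions from one molecule, where a hydrogen goes from carbon to nitrogen: median -3.9, first and last tenth -4.9 and -3.1 kcal/mol. Likewise for the ring closure, the second reaction's zero-point step, -1.5 kcal/mol, lies between the first and the last tenth of the 2,894 reactions from one molecule with no hydrogen among the atoms whose bonds form or break, whose changing bonds close a ring of four: median -1.9, first and last tenth -3.3 and -0.8 kcal/mol. And with both drawings back in view, in electronic energy the first reaction's barrier is the higher by 1.1 kcal/mol; in free energy (low modes after Grimme, 1 M) the second reaction's is, by 1.9 kcal/mol: the order has turned round.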